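`COc1ccccc1[C:5]1=[C:9](Cl)[C:1](=[O:4])[C:7](=[O:6])[O:3]1`

C5 bears an aryl ring with a methoxy group on the neighbouring ring carbon, and C9 bears chlorine. C1 and C7 are adjacent carbonyl carbons, carrying O4 and O6. O3 joins C7 back to C5, which closes a five-membered ring. The reaction as drawn is `COc1ccccc1[C:5]1=[C:9](Cl)[C:1](=[O:4])[C:7](=[O:6])[O:3]1>>COc1ccccc1[C:5]([C:9](Cl)=[C:1]=[O:4])=[O:3].[C-:7]#[O+:6]`.

Which bonds change? The step drawn here, read from left to right, is a loss of carbon monoxide from a furan-2,3-dione to an alpha-oxoketene. O3-C7 breaks and C7-C1 breaks, so C7 leaves with O6 as carbon monoxide. O3-C5 rises to a double bond, C9-C5 drops to a single bond and C1-C9 rises to a double bond.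

How high should the climb be? The forecaster reasoned that both breaking bonds were strong sigma bonds to a carbonyl carbon. It expected the transition state to hold a partly formed cumulene while the leaving group was still attached. Conjugation from the chlorine and the aryl ring should stabilize the developing ketene and aryl ketone. The methoxy group should lower the barrier slightly by donating into the new aryl ketone. The forecaster judged that the transition state would lie somewhat below the energy of fully broken bonds.

What should the step cost overall? The forecaster reasoned that two sigma bonds would be traded for the triple bond of carbon monoxide and a new carbon-carbon pi bond in the ketene. The forecaster concluded that conjugation would only partly offset that bond count, so the products should lie above the reactant.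

Where does the calculation place the barrier? Barriers are counted from the reactant at its lowest located minimum; unless something else is named they are given in electronic energy, in the gas phase, at ωB97M-V/def2-TZVP//B3LYP-D3(BJ)/def2-SVP. The calculation finds a barrier in electronic energy above the reactant at its lowest located minimum at ωB97M-V/def2-TZVP//B3LYP-D3(BJ)/def2-SVP in the gas phase that comes to 31.7 kcal/mol. The blind forecast of 30.0 kcal/mol for the barrier in electronic energy above the reactant at its lowest located minimum at ωB97M-V/def2-TZVP//B3LYP-D3(BJ)/def2-SVP in the gas phase lies 1.7 kcal/mol under the calculated value and counts as a hit.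

What does the kind of energy do to that figure? Zero-point energy is the vibrational energy that every molecule keeps even at absolute zero. With that term included, the climb is a barrier in electronic energy with zero-point energy above the reactant at its lowest located minimum at ωB97M-V/def2-TZVP//B3LYP-D3(BJ)/def2-SVP in the gas phase that comes to 28.7 kcal/mol. Enthalpy brings a barrier in enthalpy above the reactant at its lowest located minimum at ωB97M-V/def2-TZVP//B3LYP-D3(BJ)/def2-SVP in the gas phase that comes to 29.5 kcal/mol. Free energy comes next, with a barrier in free energy (harmonic, 1 atm) above the reactant at its lowest located minimum at ωB97M-V/def2-TZVP//B3LYP-D3(BJ)/def2-SVP in the gas phase that comes to 27.3 kcal/mol. Another treatment of the low modes yields a barrier in free energy (low modes after Grimme, 1 atm) above the reactant at its lowest located minimum at ωB97M-V/def2-TZVP//B3LYP-D3(BJ)/def2-SVP in the gas phase that comes to 27.8 kcal/mol. The standard state is the last choice, and here the calculation reports a barrier in free energy (harmonic, 1 M) above the reactant at its lowest located minimum at ωB97M-V/def2-TZVP//B3LYP-D3(BJ)/def2-SVP in the gas phase that comes to 27.3 kcal/mol. Its counterpart is a barrier in free energy (low modes after Grimme, 1 M) above the reactant at its lowest located minimum at ωB97M-V/def2-TZVP//B3LYP-D3(BJ)/def2-SVP in the gas phase that comes to 27.8 kcal/mol.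

From where is the climb counted? The minimum at the reactant end of the path is a starting point of its own, and from it the computed path has a barrier in electronic energy above the minimum at the reactant end of the path at ωB97M-V/def2-TZVP//B3LYP-D3(BJ)/def2-SVP in the gas phase that comes to 31.7 kcal/mol.

Where does the step lead? The path ends with a 16.8 kcal/mol reaction energy in electronic energy between the minima at the two ends of the path at ωB97M-V/def2-TZVP//B3LYP-D3(BJ)/def2-SVP in the gas phase. The geometry method has a 23.9 kcal/mol reaction energy in electronic energy between the minima at the two ends of the path at B3LYP-D3(BJ)/def2-SVP in the gas phase. The separated products show a 19.7 kcal/mol reaction energy in electronic energy between the separate, relaxed molecules of the two sides at ωB97M-V/def2-TZVP//B3LYP-D3(BJ)/def2-SVP in the gas phase. On the energy of the two sides, the blind forecast of 6.0 kcal/mol for the reaction energy in electronic energy between the separate, relaxed molecules of the two sides at ωB97M-V/def2-TZVP//B3LYP-D3(BJ)/def2-SVP in the gas phase lies 13.7 kcal/mol under the calculated value.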